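Read the groups at the reacting atoms straight off the drawn step: `CS[C:8](=[S:1])[O:3][C@@H:6](C(C)(C)C)[CH3:5]>>CS[C:8]([SH:1])=[O:3].CC(C)(C)[CH:6]=[CH2:5]`. The step drawn here, read from left to right, is a Chugaev elimination.

What is the reactant? It is a xanthate ester. C8 is a thiocarbonyl carbon, with a double bond to S1 and single bonds to O3 and to a methylthio group. What sits on the far side of O3? That is C6, a stereocentre as drawn, and it bears one hydrogen, a tert-butyl group and the methyl carbon C5. C5 carries three hydrogens, and H5 is one of them. You can now trace the reacting atoms as a chain through the molecule: S1, C8, O3, C6, C5, H5. The methylthio group on C8 and the tert-butyl group on C6 stand beside that chain and keep their bonds, and so do the hydrogen on C6 and the other two hydrogens on C5.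

Which bonds change? The H5-C5 bond breaks and the H5-S1 bond forms. The C6-O3 bond breaks, which parts the molecule in two. The C5-C6 bond rises to a double bond. In the same step the O3-C8 bond rises to a double bond, and the C8-S1 bond drops to a single bond. What shape do the reacting atoms take at the saddle point? There they form a ring of six atoms.

What comes out? One product is `CS[C:8](=[O:3])[SH:1]`, a carbonyl compound with a new thiol group at S1. The other is `[CH2:5]=[CH:6]C(C)(C)C`, an alkene in which C6 is no longer a stereocentre and C5 is a methylene end.

Counted from the reactant at its lowest located minimum; in this class one molecule passes through the saddle point; all at B3LYP-D3(BJ)/def2-SVP in the gas phase, the geometries and harmonic frequencies too. Vibrations keep half a quantum each even at absolute zero: the zero-point energy; its change on the way to the saddle point goes into the barrier. A correction of -4.1 kcal/mol leads from 31.3 kcal/mol in electronic energy to 27.2 kcal/mol with zero-point energy. In the 109 reactions counted for this class the median correction is -4.5 kcal/mol, four in five from -5.2 kcal/mol to -3.6 kcal/mol. What to try on a further reaction of the class: take off 4.5 kcal/mol, allow a margin of 0.9 kcal/mol; at least four cases in five stayed inside that. Here: 26.8 kcal/mol with the median correction, 27.2 kcal/mol by the calculation: 0.4 kcal/mol apart, inside the margin.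

How often such an estimate holds was counted on some computed cases of the class; for further cases it may hold less often.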